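Bonds to make and break in `[cH:6]1[cH:9][n:10][n:1][cH:4][n:7]1.CS[C:5](C)=[CH2:2]>>CS[C@:5]1(C)[C@H:9]2[CH:6]=[N:7][C@H:4]([N:1]=[N:10]2)[CH2:2]1`: C9-C5 and C4-C2 form, and nothing breaks outright. Everything else that changes is a bond order, so the two molecules need a careful read.

The six-membered ring `[cH:6]1[cH:9][n:10][n:1][cH:4][n:7]1` holds three carbons, C6, C9 and C4, and three nitrogens, N7, N10 and N1, and each of its carbons carries one hydrogen. Walking round it from C9 to C4 passes two atoms either way: N10 and N1 on one side, C6 and N7 on the other. The other molecule, `[CH2:2]=[C:5](C)SC`, has one carbon-carbon double bond, C5-C2. C2 is a methylene end; C5 carries a methyl group and a methylthio group, with the sulfur bonded directly to C5.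

The pairing as drawn: C9, next to N10 and C6, takes on the substituted carbon C5, and C4, between N1 and N7, takes on the methylene end C2. C9 and C4 keep their hydrogens and each has four single bonds in the product. C9-N10, N1-C4, C6-C9 and C4-N7 drop to single bonds. N10-N1 rises to a double bond, and C6-N7 rises to a double bond as well. C5-C2 drops to a single bond.

The product `CS[C@@:5]1(C)[CH2:2][C@@H:4]2[N:7]=[CH:6][C@H:9]1[N:10]=[N:1]2` is a bicycle. C9 and C4 are its bridgeheads, joined by three two-atom bridges: N10 and N1, C6 and N7, C5 and C2. Any ring running through both bridgeheads and two of the bridges has six atoms. Every atom of both molecules stays in it: no nitrogen leaves in this step, and no hydrogen moves.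

So how high is the pass from the complex of the two molecules to this bicycle?

No structure was relaxed in a solvent: each number there rests on single points at the gas-phase geometries and is set against the gas phase; energies are electronic, at B3LYP-D3(BJ)/def2-SVP, the barrier counted from the complex of the two partners; 0.5 kcal/mol or less counts as about the same. The calculation gives this step a barrier of 26.0 kcal/mol in the gas phase. For acetonitrile, the conductor-like model lowers the barrier by 1.5 kcal/mol; SMD lowers it by 1.0 kcal/mol. For toluene, the conductor-like model lowers the barrier by 0.8 kcal/mol; SMD raises it by 0.3 kcal/mol: the second counts as about the same as in the gas phase. Of the two solvents in the conductor-like model, acetonitrile gives the lower barrier, by 0.7 kcal/mol. The charges are IAO charges. The labelled atoms are the ring atoms C6, C9, N10, N1, C4 and N7 and the double-bond carbons C5 and C2; at them C9-C5 and C4-C2 form, C5-C2, C9-N10, N1-C4, C6-C9 and C4-N7 drop to single bonds, and N10-N1 and C6-N7 rise to double bonds. The labelled atoms bear about as much charge, whatever its sign, at the transition state as at the reactant end of the path. In every 100 steps computed alike whose labelled atoms bear about as much charge, signs aside, at the transition state, acetonitrile in the conductor-like model lowers the barrier in 51, raises it in 16 and leaves it about the same in 33: this step belongs to the 51 with the lower barrier; in SMD acetonitrile lowers this step's barrier.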